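The two reactants are `CC(=O)[C:3]#[N+:1][O-:2]` and `FC(F)(F)[CH:4]=[CH2:5]`. In the first, C3 carries an acetyl group and is triply bonded to N1, which bears a formal positive charge; N1 in turn is bonded to O2, which bears the formal negative charge. The three atoms C3, N1 and O2 make up the reacting unit of this partner. In the second, the double bond joins C4, which carries the trifluoromethyl group and one hydrogen, to C5, an unsubstituted methylene end. The product is `CC(=O)[C:3]1=[N:1][O:2][C@@H:4](C(F)(F)F)[CH2:5]1`, a ring of five atoms as drawn, in which the acetyl group still sits on C3 and the trifluoromethyl group on C4, now a stereocentre next to the ring oxygen.

Reading the structures against each other fixes what has to happen. C3-C5 forms and O2-C4 forms, so the ring closes through one carbon-carbon and one carbon-oxygen bond. C3-N1 drops to a double bond. C5-C4 drops to a single bond. The formal charges on N1 and O2 are gone in the product. At the saddle point the reacting atoms form a ring of five atoms.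

The drawings leave several things open. Does the ring close in one event, or is there a resting place on the way? Where on the path does the energy reach its top? How do the two new bonds stand at that point, and how near the product end? How high is the barrier?

Two conventions are needed to go on: by bond order is meant the Wiberg bond order in the IAO basis, by charge the IAO charge; and what follows is electronic energy at B3LYP-D3(BJ)/def2-SVP in the gas phase wherever nothing else is named, with each barrier counted from the complex of the two partners.

On the question of a resting place, the path has a single stage. The summit is the natural place to look at the two forming contacts, from the acetyl-bearing carbon to the methylene end and from the oxygen to the trifluoromethyl-bearing carbon: at 29% of the stretch of the path in which the bonds change the electronic energy at B3LYP-D3(BJ)/def2-SVP in the gas phase is 12.6 kcal/mol above the complex of the two partners, with C3-C5 at 2.18 Å (bond order 0.28), O2-C4 at 2.49 Å (0.17). As to its location, judged by how far the bond changes have come, the transition state is early.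

How each new bond proceeds from there is given bond by bond. For the carbon-carbon bond, C3-C5 reaches half of its change at 42% of the stretch of the path in which the bonds change. For the carbon-oxygen bond, O2-C4 reaches half of its change at 57% of that stretch.

The height of the climb can now be put down. The geometry's own treatment yields a barrier of 12.6 kcal/mol in electronic energy above the complex of the two partners at B3LYP-D3(BJ)/def2-SVP in the gas phase. The single-point refinement on the same structures returns a barrier of 14.6 kcal/mol in electronic energy above the complex of the two partners at ωB97M-V/def2-TZVP//B3LYP-D3(BJ)/def2-SVP in the gas phase.

What remains is the product end of the path, where the thing to inspect is again the pair of ring-closing bonds and the energy that goes with them: at 98% of the stretch of the path in which the bonds change the electronic energy at B3LYP-D3(BJ)/def2-SVP in the gas phase is 31.0 kcal/mol below the complex of the two partners, with C3-C5 at 1.53 Å (bond order 0.97), O2-C4 at 1.64 Å (0.83).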